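Exam task: for the step `CC(C)[N:7]=[N+:6]=[N-:3].CCO[C:8](C)=[CH2:4]>>CCO[C@:8]1(C)[N:7](C(C)C)[N:6]=[N:3][CH2:4]1`, follow the path from the reactant end to the product end, and state where the transition state lies and how the two new bonds share the change.

Answer. Start with the structures. In `CC(C)[N:7]=[N+:6]=[N-:3]` the three nitrogens run in a chain N7, N6, N3. N7 carries an isopropyl group, N6 is the central nitrogen with the formal positive charge, and N3 is the terminal nitrogen with the formal negative charge and no substituent. In `[CH2:4]=[C:8](C)OCC` the double bond joins C8 and C4. C8 carries an ethoxy group through its oxygen and also a methyl group, whereas C4 is a methylene end with hydrogens alone. Two bonds form: N7-C8 closes and N3-C4 closes. C8-C4 drops to a single bond, and N7-N6 drops to a single bond. N6-N3 is drawn double on both sides. The product `CCO[C@@:8]1(C)[CH2:4][N:3]=[N:6][N:7]1C(C)C` is a five-membered ring of N7, N6, N3, C4 and C8, with the isopropyl group on N7 and the ethoxy and methyl groups on C8.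

The step drawn here, read from left to right, is a 1,3-dipolar cycloaddition of an azide to an alkene.

Two conventions are needed from here on. Throughout, energies are given in electronic energy at B3LYP-D3(BJ)/def2-SVP in the gas phase and a barrier is counted from the complex of the two partners, unless something else is named. Likewise, the bond orders are of Wiberg's kind, in the IAO basis and the charges are IAO charges.

Where does the transition state lie? The transition state lies at 39% of the stretch of the path in which the bonds change. And how far have the two forming bonds come there? Early or late is judged here by the bond orders: on average the two forming bonds have come 34% of their way at the transition state (early under 40%, late over 60%), which makes it early; the place on the way, in per cent of the stretch, is a second measure.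

Take the atom pairs N7-C8 and N3-C4: 39% into the stretch of the path in which the bonds change, the electronic energy at B3LYP-D3(BJ)/def2-SVP in the gas phase stands at 21.6 kcal/mol above the complex of the two partners; N7-C8 is 2.25 Å long (bond order 0.24), N3-C4 is 2.07 Å long (0.42). The climb comes out as a 21.6 kcal/mol barrier at B3LYP-D3(BJ)/def2-SVP in the gas phase, in electronic energy, above the complex of the two partners. Beside it stands a 25.8 kcal/mol barrier at ωB97M-V/def2-TZVP//B3LYP-D3(BJ)/def2-SVP in the gas phase, in electronic energy, above the complex of the two partners.

Which of the two new bonds has come further at the transition state? N3-C4 is further along than N7-C8 at the transition state. Do the two bonds change together or one after the other? Along the path N7-C8 lags behind N3-C4. In numbers, N3-C4 has made half of its change by 44% of the stretch of the path in which the bonds change, while N7-C8 has made half of its change by 62% of that stretch. Along the path the bonds change in one stage.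

Then the pairs N7-C8 and N3-C4 are read once more: 96% into the stretch of the path in which the bonds change, the electronic energy at B3LYP-D3(BJ)/def2-SVP in the gas phase stands at 7.7 kcal/mol below the complex of the two partners; N7-C8 is 1.65 Å long (bond order 0.82), N3-C4 is 1.48 Å long (0.99).

From the point at 96% of that stretch the energy has 11.6 kcal/mol yet to fall to the minimum at the product end of the path. The step as drawn carries a -19.3 kcal/mol reaction energy at B3LYP-D3(BJ)/def2-SVP in the gas phase, in electronic energy, between the minima at the two ends of the path.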